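Question: for the step drawn below, how high is the barrier, how long are the two forming bonds at the transition state, and where on the path does that transition state lie?

The forecaster could see the structures, the bonds that change, the level and the medium, but the numbers of the calculation were hidden from it. The step as drawn is `CC(C)/[CH:3]=[CH:9]/[CH:6]=[CH:5]/COC[CH:4]=[CH2:2]>>CC(C)[C@H:3]1[CH2:2][C@H:4]2COC[C@H:5]2[CH:6]=[CH:9]1`. The step drawn here, read from left to right, is an intramolecular Diels-Alder reaction.

Reading the structures comes first. The chain carries an isopropyl group on C3. Two double bonds make up the diene, C9-C3 and C5-C6, and these are joined by the single bond C6-C9. C5 carries a methylene group that leads through the ether oxygen and a second methylene group to C4, and C4 is double-bonded to the terminal carbon C2. Two bonds form, C5-C4 and C3-C2. The product has a five-membered ring holding the oxygen, fused to a six-membered ring with one double bond. In the same step C6-C9 rises to a double bond, while C5-C6, C9-C3 and C4-C2 each drop to a single bond.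

The forecaster reasoned that neither the plain alkene nor the alkyl-substituted diene was electronically activated. It reasoned that the barrier would also pay for freezing the flexible tether into a folded geometry. It inferred a value for the barrier from these two points. The forecaster expected the two forming bonds to be unequal. It reasoned that the short tether would hold C5 and C4 close and let C5-C4 develop further, so C5-C4 should be the shorter bond. The forecaster thought that the isopropyl group on C3 would keep C3-C2 the longer one, and it reasoned that the ability of C3 to carry partial radical character would do the same. Both distances were expected to lie well short of broken and well long of formed. The forecaster concluded that the transition state would sit roughly midway along the path, which it called central.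

Now the calculation, beginning with the energies. The setting, unless another is named: free energy (harmonic, 1 M), ωB97M-V/def2-TZVP//B3LYP-D3(BJ)/def2-SVP, the gas phase, with a barrier measured from the minimum at the reactant end of the path. Over the whole step the calculation gives a reaction energy of -34.4 kcal/mol at ωB97M-V/def2-TZVP//B3LYP-D3(BJ)/def2-SVP in the gas phase, in free energy (harmonic, 1 M), between the minima at the two ends of the path. For the climb to the saddle point, with the saddle point and the minima on both sides kept as optimised at B3LYP-D3(BJ)/def2-SVP, the barrier in free energy (harmonic, 1 M) above the minimum at the reactant end of the path in the gas phase comes to 21.3 kcal/mol at B3LYP-D3(BJ)/def2-SVP, 26.1 kcal/mol at B3LYP/6-31G(d), 23.4 kcal/mol at B3LYP-D3(BJ)/def2-TZVP, 25.7 kcal/mol at M06-2X/def2-TZVP and 26.1 kcal/mol at ωB97M-V/def2-TZVP. The blind forecast of 31.0 kcal/mol for the barrier in free energy (harmonic, 1 M) above the minimum at the reactant end of the path at ωB97M-V/def2-TZVP//B3LYP-D3(BJ)/def2-SVP in the gas phase turned out 4.9 kcal/mol too high.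

Next come the two forming bonds. The optimised saddle point has a C5-C4 distance of 2.26 Å at the transition state. The forecast of 2.15 Å for C5-C4 turned out 0.11 Å too short, which counts as a hit. The same structure has a C3-C2 distance of 2.23 Å. The forecast of 2.35 Å for C3-C2 turned out 0.12 Å too long, which counts as a hit. The product has a C5-C4 distance of 1.54 Å at the product end of the path and a C3-C2 distance of 1.53 Å.

How far have the bonds come? The charges are IAO charges and the bond orders are of Wiberg's kind, in the IAO basis, at B3LYP-D3(BJ)/def2-SVP. The bond order of C5-C4 at the transition state, 0.33, and that of C3-C2, 0.38, are about the same. Within the diene unit the transition state has a C6-C9 bond order of 1.39 at the transition state, a C5-C6 bond order of 1.48 and a C9-C3 bond order of 1.46. The alkene part has a C4-C2 bond order of 1.52. The charges are set beside their reactant values. C5 shows a charge of -0.15 e on C5 at the reactant end of the path and a charge of -0.15 e on C5 at the transition state. C3 shows a charge of -0.12 e on C3 at the reactant end of the path and a charge of -0.09 e on C3 at the transition state.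

For the progress of the two new bonds, C5-C4 has made 33% of its change in bond order, and C3-C2 has made 37% of its change in bond order. The two forming bonds have made 35% of their change in bond order on average. At the transition state, C3-C2 and C5-C4 are about equally far along, with a synchronicity of 0.94 at the transition state. Along the path C3-C2 and C5-C4 change together, and the path has a single stage.

The remaining question is the position of the transition state on the path. The blind forecast that the transition state would be central does not hold: this is an early transition state.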